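`[cH:4]1[cH:11][n:10][n:5][cH:8][n:6]1.C[C:7](C)=[CH2:9]>>C[C:7]1(C)[C@H:11]2[CH:4]=[N:6][C@H:8]([N:5]=[N:10]2)[CH2:9]1`

`[cH:4]1[cH:11][n:10][n:5][cH:8][n:6]1.CC(=O)N(C)[C:7](C)=[CH2:9]>>CC(=O)N(C)[C@:7]1(C)[C@H:11]2[CH:4]=[N:6][C@H:8]([N:5]=[N:10]2)[CH2:9]1`

The two reactions shown share their class: either one, taken from left to right as drawn, is a Diels-Alder reaction of an azine with an alkene or allene.

Take the methyl member, swap one of the two methyl groups on C7 for an acetyl(methyl)amino group, and you have the acetyl(methyl)amino member; that is the one change in the drawings. On the left-hand side of each reaction stand two separate molecules: the six-membered ring of C4, C11, N10, N5, C8 and N6, the same in both members, and an alkene with its double bond between C7 and C9. On the right-hand side of each stands one bicyclic molecule, with C11 and C8 as bridgeheads and three two-atom bridges between them: C4-N6, N10-N5 and C7-C9. The right-hand side has two new bonds, C11-C7 and C8-C9. No bond is gone outright. C7-C9 drops to a single bond. Both N10-N5 and C4-N6 rise to a double bond. C4-C11, C11-N10, N5-C8 and C8-N6 each drop to a single bond. The changed group stands directly on C7, an atom whose bonds change, and it is attached through its nitrogen on both sides. On the left-hand side C7 is an alkene carbon; on the right-hand side it is a ring carbon bonded to C11 and C9.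

Reactants and products keep the structures optimised at B3LYP-D3(BJ)/def2-SVP, at whichever level their energy is computed; a reaction energy is, for both members, the difference between the separate, relaxed molecules of the two sides, left-hand side subtracted from right-hand side; what is compared throughout is the electronic reaction energy in the gas phase; lower means more negative or less positive, and a lower member is named only where the two differ by more than 1.0 kcal/mol.

The methyl member's reaction energy at B3LYP/def2-SVP amounts to -4.4 kcal/mol, the acetyl(methyl)amino member's to -0.3 kcal/mol: the methyl member is lower in reaction energy by 4.1 kcal/mol.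

At B3LYP-D3(BJ)/def2-SVP, -13.7 kcal/mol is computed as the reaction energy of the methyl member, -11.0 kcal/mol as that of the acetyl(methyl)amino member; the difference comes to 2.7 kcal/mol, and the lower value belongs to the methyl member.

Run the acetyl(methyl)amino member's reaction forwards and the methyl member's backwards, on paper: the energy of that exchange is the acetyl(methyl)amino member's reaction energy less the methyl member's.

Putting B3LYP-D3(BJ)/def2-SVP in place of B3LYP/def2-SVP shifts the methyl member's reaction energy by -9.3 kcal/mol and the acetyl(methyl)amino member's by -10.7 kcal/mol: the difference goes from +4.1 kcal/mol to +2.7 kcal/mol, a change of 1.4 kcal/mol.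

Within the class (319 counted pairs from 277 reactions), this change of level shifts a reaction energy by 10.3 kcal/mol and the difference within a pair by 1.0 kcal/mol, median sizes; in eight pairs out of ten the difference changes by at most 2.0 kcal/mol; for the 261 pairs that can be ranked at B3LYP/def2-SVP, the ranking at B3LYP-D3(BJ)/def2-SVP is the same in 209, reversed in 1 and too close to call in 51; the pairs counted for the class include this pair.

On a further pair from this class, carry the difference at B3LYP/def2-SVP over unchanged; eight times out of ten the difference at B3LYP-D3(BJ)/def2-SVP lies within 2.0 kcal/mol of that; the ranking is kept in 209 of 261 ranked pairs; for a single reaction energy the median shift is 10.3 kcal/mol: at least twice a difference's 1.0 kcal/mol; the 2.0 kcal/mol reflects how the differences scatter, not how accurate either level is.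

Carried over unchanged, this pair's difference would be off by 1.4 kcal/mol, within the 2.0 kcal/mol allowed; the methyl member stays the lower member, at B3LYP/def2-SVP and at B3LYP-D3(BJ)/def2-SVP.

How often such an estimate holds was counted on some computed cases of the class; for further cases it may hold less often.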